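Which bonds have to be made and broken in `C[C:3](/[CH:8]=[N:5]/c1ccc(-c2ccncc2)cc1)=[N+:7]=[N-:9]>>C[c:3]1[cH:8][n:5](-c2ccc(-c3ccncc3)cc2)[n:9][n:7]1`?

The step drawn here, read from left to right, is a ring closure of an alpha-diazoimine to a 1,2,3-triazole. One bond has to be made: N5-N9, between the imine nitrogen and the end nitrogen of the diazo group. No pair of atoms that starts out bonded ends up apart, which leaves the other changes as changes of bond order along the existing chain.

Read that chain in the reactant from one end. N9 is doubly bonded to N7, N7 is doubly bonded to C3, C3 is singly bonded to C8, and C8 is doubly bonded to N5. That makes five atoms in a row, and N5-N9 joins the two ends. The double bond N5-C8 of the imine drops to a single bond, and so does the double bond C3-N7. C3-C8, a single bond as drawn, gains double-bond character. N7-N9 is a double bond as drawn, and its bond order goes down in the step. The reactant carries two formal charges, a positive one on N7 and a negative one on N9; the product as drawn carries none.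

Now the groups on the chain. C3 bears a methyl group and C8 bears one hydrogen. N5 bears a phenyl ring, and the para position of that ring carries a pyridine ring, joined through the carbon opposite the pyridine nitrogen.

The product has a new five-membered ring of C3, C8, N5, N9 and N7, with its three nitrogens in a row. In it, N5 bears the aryl group, while N9 and N7 bear no substituent.

On geometries from B3LYP-D3(BJ)/def2-SVP throughout: electronic energies in the gas phase, with barriers from the minimum at the reactant end of the path. This step's barrier reads 6.7 kcal/mol at B3LYP-D3(BJ)/def2-SVP and 9.0 kcal/mol at ωB97M-V/def2-TZVP, a move by +2.3 kcal/mol. The 31 steps of its class computed alike show +2.3 kcal/mol in the median for that change, eight of ten between +2.1 kcal/mol and +2.3 kcal/mol: this step lies at the upper edge of that span. What to allow for on a next step of this class computed alike: 0.2 kcal/mol around the barrier at B3LYP-D3(BJ)/def2-SVP with the class's median added, as in eight of ten or more of these steps. For this step the sum is 9.0 kcal/mol and the barrier at ωB97M-V/def2-TZVP 9.0 kcal/mol: 0.0 kcal/mol apart, within the allowance; with nothing added the two barriers lie 2.3 kcal/mol apart; this step is one of the 31 steps counted.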